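What could the forecaster see, and what could it not? It saw the structures, the bonds that change, the level, the medium and what was asked. It saw no number of the calculation. So the sceptic's first task is to set down what the drawing itself supplies. The reaction as drawn is `[BH3-:7][NH3+:3].CC(C)(Br)[CH:9]=[O:4]>>[BH2:7][NH2:3].CC(C)(Br)[CH2:9][OH:4]`. The step drawn here, read from left to right, is a transfer of two hydrogens from an amine borane to a carbonyl group. Partner A is `[BH3-:7][NH3+:3]`, which bears N3, H3, B7 and H7, and partner B is `CC(C)(Br)[CH:9]=[O:4]`, which bears O4 and C9.

What can be read off these structures? H3-N3 breaks and H3-O4 forms. B7-H7 breaks and H7-C9 forms. C9-O4 drops to a single bond. C9 is joined to a carbon that bears a bromine and two methyl groups.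

What might a reader of structures conclude from this? The forecaster reasoned that the bromine should make C9 more electrophilic, which should lower the barrier a little. The forecaster thought that the tertiary group next to C9 would get in the way of the boron end. The forecaster assumed that these two effects would roughly offset each other. The forecaster reasoned that the partners would have to be organised into a polar cyclic transition state and that this penalty in free energy would add to the electronic barrier.

The forecaster also pictured the hydride transfer leading and the proton transfer lagging. It expected B7-H7 to be appreciably stretched at the transition state. It expected H3-N3 to have barely begun to break. The forecaster reasoned that the step should be strongly exergonic and that the hydride transfer should be well advanced. It concluded that the transition state would be central.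

Each of these claims now needs its number, and each number needs its ground rules. What kind of energy is meant, and counted from where? Unless something else is named, an energy here is a free energy (low modes after Grimme, 1 M) at ωB97M-V/def2-TZVP on geometries from B3LYP-D3(BJ)/def2-SVP in the gas phase, and a barrier is counted from the complex of the two partners.

How much separates the two ends of the path? The calculation arrives at a reaction energy in free energy (low modes after Grimme, 1 M) between the minima at the two ends of the path at ωB97M-V/def2-TZVP//B3LYP-D3(BJ)/def2-SVP in the gas phase that comes to -22.2 kcal/mol. Is there anything to cross on the way besides one saddle point? The path has a single stage.

How high is that pass, level by level? With the saddle point and the minima on both sides kept as optimised at B3LYP-D3(BJ)/def2-SVP, the barrier in free energy (low modes after Grimme, 1 M) above the complex of the two partners in the gas phase comes to 6.6 kcal/mol at B3LYP-D3(BJ)/def2-SVP, 8.9 kcal/mol at M06-2X/6-31G(d), 8.1 kcal/mol at M06-2X/def2-TZVP, 4.8 kcal/mol at PBE0-D3(BJ)/def2-TZVP and 10.1 kcal/mol at ωB97M-V/def2-TZVP. The blind forecast of 24.0 kcal/mol for the barrier in free energy (low modes after Grimme, 1 M) above the complex of the two partners at ωB97M-V/def2-TZVP//B3LYP-D3(BJ)/def2-SVP in the gas phase was 13.9 kcal/mol too high.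

An energy leaves the geometry open, so what has become of the bond on nitrogen? The optimised structures have an H3-N3 distance of 1.02 Å at the reactant end of the path and an H3-N3 distance of 1.11 Å at the transition state. The forecast of 1.10 Å for H3-N3 was 0.01 Å too short, which counts as a hit.

The same question goes to the bond on boron, where the path has a B7-H7 distance of 1.23 Å at the reactant end of the path and a B7-H7 distance of 1.36 Å at the transition state. The forecast of 1.38 Å for B7-H7 was 0.02 Å too long, which counts as a hit.

And the two new bonds? The saddle point has an H3-O4 distance of 1.44 Å and an H7-C9 distance of 1.41 Å. The product end of the path has an H3-O4 distance of 0.97 Å at the product end of the path and an H7-C9 distance of 1.11 Å.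

Distances describe only the geometry. To ask about electrons, one has to say what is being counted. Bond orders are Wiberg bond orders in the IAO basis and charges are IAO charges, at B3LYP-D3(BJ)/def2-SVP.

Which way does charge move between the partners? The frontier orbitals come first: the gap from the HOMO of partner A to the LUMO of partner B at B3LYP-D3(BJ)/def2-SVP, 6.3 eV, is smaller than the gap from the HOMO of partner B to the LUMO of partner A at B3LYP-D3(BJ)/def2-SVP, 7.5 eV. At the saddle point, partner A has given up 0.27 e of charge at the transition state, and partner B has taken up 0.27 e of charge at the transition state.

Which atoms carry the change? Boron has B7 with a charge of -0.34 e at the reactant end of the path and B7 with a charge of -0.17 e at the transition state. The carbonyl oxygen has O4 with a charge of -0.38 e at the reactant end of the path and O4 with a charge of -0.53 e at the transition state. The two travelling hydrogens need checking as well. For the one on nitrogen there is H3 with a charge of 0.29 e at the reactant end of the path and H3 with a charge of 0.29 e at the transition state, and for the one on boron H7 with a charge of -0.06 e at the reactant end of the path and H7 with a charge of 0.03 e at the transition state.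

What does it cost to bring each partner into its shape at the saddle point? The electronic distortion energy of partner A at B3LYP-D3(BJ)/def2-SVP in the gas phase, 15.2 kcal/mol, is smaller than that of partner B, 17.0 kcal/mol. On the other side of the account stands an electronic interaction energy of -35.3 kcal/mol between the two distorted partners at the transition state at B3LYP-D3(BJ)/def2-SVP in the gas phase.

One question remains: how far has each bond come? The two bonds that break stand at a bond order of 0.66 for H3-N3 at the transition state and a bond order of 0.54 for B7-H7. The two that form stand at a bond order of 0.23 for H3-O4 and a bond order of 0.39 for H7-C9. Two further bonds deserve a look, and the calculation has a bond order of 1.44 for C9-O4 and a bond order of 0.89 for B7-N3.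

Raw orders need a scale, and the ends of the path provide one. H3-N3 has covered 27% of the way to its product bond order, and B7-H7 has covered 44% of the way to its product bond order. H3-O4 has covered 27% of the way to its product bond order, and H7-C9 has covered 41% of the way to its product bond order. The whole set carries a synchronicity of 0.85 at the transition state. The four forming and breaking bonds have made 35% of their change in bond order on average at the transition state. The blind forecast that the transition state would be central does not hold: the saddle point is early.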